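Two reactants sit on the table: the azide `COc1cccc([N:3]=[N+:9]=[N-:1])c1` and the alkyne `[CH:5]#[C:6]OC`. In the azide, N3 carries the aryl ring, N9 stands in the middle of the chain and N1 is the terminal nitrogen. In the alkyne, C6 carries the methoxy group and C5 carries the hydrogen. Each end of the azide has to bond to one carbon of the alkyne, and the two carbons are not alike. That leaves two ways to pair them, and the names of the paths say which: C6 is the substituted carbon, N3 the substituted nitrogen and N1 the terminal nitrogen.

The substituted carbon at substituted nitrogen path is drawn as `COc1cccc([N:3]=[N+:9]=[N-:1])c1.CO[C:6]#[CH:5]>>COc1cccc(-[n:3]2[n:9][n:1][cH:5][c:6]2OC)c1`. Here N3-C6 forms and N1-C5 forms, and the methoxy group ends up on the ring carbon next to the nitrogen that carries the aryl ring. The substituted carbon at terminal nitrogen path is drawn as `COc1cccc([N:3]=[N+:9]=[N-:1])c1.CO[C:6]#[CH:5]>>COc1cccc(-[n:3]2[n:9][n:1][c:6](OC)[cH:5]2)c1`. Here N3-C5 forms and N1-C6 forms, and the methoxy group ends up on the ring carbon bonded to N1. On both paths C5 keeps its hydrogen and C6 keeps its methoxy group. Both products are five-membered rings with three nitrogens in a row, and no atom is lost on the way. The two products are isomers, and a chemist who wants one of them needs to know how the two paths compare.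

I will judge the new bonds by their bond orders, and bond orders are Wiberg bond orders in the IAO basis, at B3LYP-D3(BJ)/def2-SVP. Three questions are open. How far has each new bond come at the transition state? Does one bond of a pair run ahead of its partner? How high is the barrier on each path?

Take the substituted carbon at substituted nitrogen path. At its transition state the reacting atoms form a ring of five atoms. N3-C6 stands at 21% of its change in bond order at the transition state of the substituted carbon at substituted nitrogen path, and N1-C5 stands at 22% of its change in bond order. Does either bond run ahead here? At the transition state of the substituted carbon at substituted nitrogen path, N1-C5 and N3-C6 are about equally far along.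

Now the other pairing, with N3-C5 and N1-C6 as the new bonds. N3-C5 stands at 22% of its change in bond order at the transition state of the substituted carbon at terminal nitrogen path, and N1-C6 stands at 20% of its change in bond order. The same question goes to this pair. At the transition state of the substituted carbon at terminal nitrogen path, N3-C5 and N1-C6 are about equally far along.

Next come the energies. Unless something else is named, an energy here is an electronic energy at ωB97M-V/def2-TZVP on geometries from B3LYP-D3(BJ)/def2-SVP in the gas phase and a barrier is counted from the separated molecules. Set side by side in the calculation, from the substituted carbon at substituted nitrogen path to the substituted carbon at terminal nitrogen path the barrier in electronic energy above the separated molecules at ωB97M-V/def2-TZVP//B3LYP-D3(BJ)/def2-SVP in the gas phase goes up by 3.9 kcal/mol, from 18.5 kcal/mol to 22.4 kcal/mol. The substituted carbon at substituted nitrogen path is favoured over the substituted carbon at terminal nitrogen path, of the paths computed.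

What sets the two transition states apart? Looking at the new bonds, the two paths are about the same in the mean share of their change in bond order that the two forming bonds have made and the synchronicity, all at the transition state. And where does each one stand on its way from the starting molecules to the ring? The transition state is early in both paths.

Then there are the two ring products. The reaction energy in electronic energy between the separate, relaxed molecules of the two sides at ωB97M-V/def2-TZVP//B3LYP-D3(BJ)/def2-SVP in the gas phase on the substituted carbon at substituted nitrogen path, -77.7 kcal/mol, is higher than that on the substituted carbon at terminal nitrogen path, -80.1 kcal/mol.

Last comes the comparison at the level of the geometries: the barrier in electronic energy above the separated molecules at B3LYP-D3(BJ)/def2-SVP in the gas phase on the substituted carbon at substituted nitrogen path, 12.6 kcal/mol, is lower than that on the substituted carbon at terminal nitrogen path, 15.7 kcal/mol.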